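Both ends of this step carry the same bonds and the same drawing, and every ring stays whole. Here is the molecule: `CC[O:10][c:5]1ccc(Cl)[cH:1][c:9]1-[c:8]1[cH:3]c2nc(N)nc(N)c2c[c:6]1[CH3:2]`. The numbers come from OrbMol v2, a neural network potential. The moving part is C9-C8, the bond that joins the chloro-ethoxy benzene ring to the diaminoquinazoline ring. The step is the passage of two joined aromatic rings through one plane. Next to the axis, C6 bears a methyl group, C3 bears a hydrogen, C5 bears an ether oxygen and C1 bears a hydrogen. In the flat form C5 lines up with C3, and C1 with C6.

Before seeing any numbers, the forecaster took this as the gentler of the available passages, reasoning that the ethoxy and methyl groups travel on opposite edges and no large group ever meets another. The methyl against H1 looked like the costlier contact, with a tetrahedral carbon and its hydrogens pushing into a ring hydrogen. The ethoxy oxygen against H3 looked far milder, given a small oxygen, an ethyl free to lie in the ring plane pointing away, and perhaps even a faint attraction. The forecaster also counted on relief in the flat geometry from a stretched axis, opened exocyclic angles and bowed rings, with some conjugation returned on top. That reasoning put the barrier somewhat below what a pair of methyl groups would give. For the starting form, the thinking was that ortho groups on opposite rings push the rings well away from coplanar, while a small oxygen and some residual conjugation keep them short of perpendicular.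

Now for the calculation, starting with the geometry. The twist of one ring against the other is about 70° in the starting form, 1° at the top of the barrier and about 70° in the final form. For the twist at the start the guess was 68°, about 2° too narrow. At the top of the barrier the torsion C5-C9-C8-C6 comes to -179°.

Read electronic energy, gas phase, counted from the starting form. A 14.9 kcal/mol barrier separates the starting form from the summit of this passage. Only one starting conformer was followed. For the barrier the guess was 10.0 kcal/mol, 4.9 kcal/mol too low. 0.1 kcal/mol parts the two ends, which count as level. Only this passage was computed, not the one that brings C5 past C6.

Next come the ring edges. On the edge where C5 faces C3, the closest contact at the top of the barrier is O10···H3 at 1.92 Å. Where C1 passes C6, H1···H2 closes to 1.89 Å at the top of the barrier. The axis and the angle beside it come last. C9-C8 reads 1.51 Å at the top of the barrier, against 1.49 Å in the starting form and 1.49 Å in the final form. The angle C9-C8-C6 moves from 120° through 124° at the top of the barrier to 120°. The potential learned from ωB97M-V/def2-TZVPD.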